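`C[B:1](C)[C@H:4]1[CH:8]=[CH:5][CH:3]=[C:6]1C1CC1>>C[B:1](C)[C@@H:8]1[CH:4]=[C:6](C2CC2)[CH:3]=[CH:5]1`

`C[B:1](C)[C@@H:4]1[CH:8]=[CH:5][CH:3]=[C:6]1c1ccco1>>C[B:1](C)[C@H:8]1[CH:4]=[C:6](c2ccco2)[CH:3]=[CH:5]1`

One class holds both reactions shown: taken from left to right as drawn, either one is a [1,5]-sigmatropic shift of a boryl group around a cyclopentadiene ring.

The same labelled atoms take part in the cyclopropyl member and the 2-furyl member, and the same bonds change in each. On the left-hand side of each reaction stands a cyclopentadiene ring of the five carbons C4, C8, C5, C3 and C6, with the boron atom B1, which carries two methyl groups, bonded to C4. On the right-hand side, B1 is bonded to C8 of that ring. The new bond B1-C8 forms and B1-C4 breaks. C4-C6 and C5-C3 rise to double bonds, while C8-C5 and C3-C6 drop to single bonds. The one group that is changed stands on C6: a cyclopropyl ring in the cyclopropyl member, a 2-furyl ring in the 2-furyl member. C6 is itself an atom whose ring bonds change, through C4-C6 and C3-C6. On the left-hand side, it is directly bonded to C4, the carbon that holds B1. On the right-hand side, C4 stands between C6 and C8, the carbon that now holds B1, so the group sits on the ring atom two bonds from that carbon.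

A difference of 1.0 kcal/mol or less is too close to call; above that, the lower reaction energy is the more negative or less positive one; the structures of reactants and products were optimised once, at B3LYP-D3(BJ)/def2-SVP, and their harmonic frequencies come from that level too; what is compared throughout is the reaction energy at B3LYP-D3(BJ)/def2-SVP in the gas phase; either member's reaction energy is a difference between the reactant and the product, each at its lowest located minimum: right-hand side less left-hand side; each free energy is that of ideal gases at 1 atm and 298.15 K.

In electronic energy the cyclopropyl member shows a reaction energy of 1.1 kcal/mol, the 2-furyl member one of 2.3 kcal/mol: the cyclopropyl member is lower in reaction energy by 1.2 kcal/mol.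

For the reaction energy in free energy the calculation returns 0.8 kcal/mol for the cyclopropyl member and 2.8 kcal/mol for the 2-furyl member, so that the cyclopropyl member lies 2.0 kcal/mol lower.

Subtracting the cyclopropyl member's reaction energy from the 2-furyl member's gives the energy of a formal exchange: the 2-furyl member's reaction forwards, the cyclopropyl member's backwards.

Between electronic energy and free energy the shifts in reaction energy are -0.3 kcal/mol for the cyclopropyl member, +0.5 kcal/mol for the 2-furyl member; with its sign, the difference is +1.2 kcal/mol before and +2.0 kcal/mol after the change, 0.8 kcal/mol apart.

For this class the count runs over 65 pairs, which draw on 50 reactions: the median shift of a reaction energy is 0.3 kcal/mol in size, the median change of a difference 0.3 kcal/mol; eight in ten differences change by 0.7 kcal/mol or less; for the 47 pairs that can be ranked in electronic energy, the ranking in free energy is the same in 42, reversed in none and too close to call in 5; this pair is part of that count.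

If a further pair from the class is to be judged, no correction is applied: the difference in electronic energy is taken over in free energy, and eight times out of ten that misses by 0.7 kcal/mol or less; of the 47 ranked pairs the ranking survives in 42; for a single reaction energy the median shift, 0.3 kcal/mol, is not above the 0.3 kcal/mol by which a difference changes; whether the harmonic treatment is right in itself, these counts do not say.

The rule, applied to this pair, misses by 0.8 kcal/mol, outside the 0.7 kcal/mol allowed; the ranking is the same both times: the cyclopropyl member lies lower in electronic energy and in free energy.

How often such an estimate holds was counted on some computed cases of the class; for further cases it may hold less often.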